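Two bonds have to be made in `N#CC[N:5]=[N+:9]=[N-:3].CCOC(=O)C[C:1]#[CH:6]>>CCOC(=O)C[c:1]1[n:5](CC#N)[n:9][n:3][cH:6]1`: N5-C1 and N3-C6. As drawn, none has to be broken. N5 is the azide nitrogen that carries the cyanomethyl group, N9 is the central nitrogen and N3 the terminal one. C1 is the inner alkyne carbon; it bears a methylene group attached to the ethyl ester group. C6 is the terminal alkyne carbon, and it keeps its hydrogen. The new bonds join the two ends of the azide chain to the two ends of the triple bond, and the atoms C1, N5, N9, N3 and C6 make up a five-membered ring in the product. C1-C6, a triple bond in the alkyne, and N9-N3, a double bond in the azide as drawn, both end as ring bonds. The two substituents stand on neighbouring ring atoms, C1 and N5.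

The step drawn here, read from left to right, is a 1,3-dipolar cycloaddition of an azide to an alkyne.

The saddle point of this step and the minima on both sides were optimised at B3LYP-D3(BJ)/def2-SVP; every other level is a single point on those geometries. How high is the barrier of this step, and how far does that number differ from level to level? What does leaving out the dispersion term do to it, what does replacing the basis set do, and what does replacing functional and basis set in one move do? How large is the reaction energy at each of these levels?

From here on numbers enter, and energies are given in electronic energy at B3LYP-D3(BJ)/def2-SVP in the gas phase, unless something else is named, and a barrier is counted from the separated molecules. The shifts come ahead of the barriers themselves. In the calculation, at B3LYP-D3(BJ)/def2-SVP, in electronic energy, the D3(BJ) dispersion term lowers the barrier, counted from the separated molecules, by 7.9 kcal/mol. Next the basis set alone is replaced, with the dispersion term kept in place. The first replacement is B3LYP-D3(BJ)/6-31G(d). Going from B3LYP-D3(BJ)/def2-SVP to B3LYP-D3(BJ)/6-31G(d)//B3LYP-D3(BJ)/def2-SVP, in electronic energy in the gas phase, lowers the barrier, counted from the separated molecules, by 1.3 kcal/mol. The second replacement is B3LYP-D3(BJ)/def2-TZVP. Going from B3LYP-D3(BJ)/def2-SVP to B3LYP-D3(BJ)/def2-TZVP//B3LYP-D3(BJ)/def2-SVP, in electronic energy in the gas phase, raises the barrier, counted from the separated molecules, by 4.9 kcal/mol. The remaining level, M06-2X/def2-TZVP, has another functional and another basis set. Going from B3LYP-D3(BJ)/def2-SVP to M06-2X/def2-TZVP//B3LYP-D3(BJ)/def2-SVP, in electronic energy in the gas phase, raises the barrier, counted from the separated molecules, by 10.1 kcal/mol.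

Now the barriers themselves, in the same sequence, starting from the geometry's own level. The step has a barrier in electronic energy above the separated molecules at B3LYP-D3(BJ)/def2-SVP in the gas phase that comes to 8.1 kcal/mol. With the dispersion term left out, the calculation has a barrier in electronic energy above the separated molecules at B3LYP/def2-SVP//B3LYP-D3(BJ)/def2-SVP in the gas phase that comes to 16.0 kcal/mol. The first replaced basis set brings a barrier in electronic energy above the separated molecules at B3LYP-D3(BJ)/6-31G(d)//B3LYP-D3(BJ)/def2-SVP in the gas phase that comes to 6.8 kcal/mol. The second brings a barrier in electronic energy above the separated molecules at B3LYP-D3(BJ)/def2-TZVP//B3LYP-D3(BJ)/def2-SVP in the gas phase that comes to 13.0 kcal/mol. The pairing of the other functional and basis set yields a barrier in electronic energy above the separated molecules at M06-2X/def2-TZVP//B3LYP-D3(BJ)/def2-SVP in the gas phase that comes to 18.2 kcal/mol.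

The same levels also weigh the product `CCOC(=O)Cc1cnnn1CC#N` against the reactants `N#CCN=[N+]=[N-]` and `C#CCC(=O)OCC`. The step has a reaction energy in electronic energy between the separate, relaxed molecules of the two sides at B3LYP-D3(BJ)/def2-SVP in the gas phase that comes to -80.0 kcal/mol. With the dispersion term left out, the calculation has a reaction energy in electronic energy between the separate, relaxed molecules of the two sides at B3LYP/def2-SVP//B3LYP-D3(BJ)/def2-SVP in the gas phase that comes to -71.8 kcal/mol. The first replaced basis set brings a reaction energy in electronic energy between the separate, relaxed molecules of the two sides at B3LYP-D3(BJ)/6-31G(d)//B3LYP-D3(BJ)/def2-SVP in the gas phase that comes to -81.3 kcal/mol. The second brings a reaction energy in electronic energy between the separate, relaxed molecules of the two sides at B3LYP-D3(BJ)/def2-TZVP//B3LYP-D3(BJ)/def2-SVP in the gas phase that comes to -70.9 kcal/mol. Finally, the pairing of the other functional and basis set yields a reaction energy in electronic energy between the separate, relaxed molecules of the two sides at M06-2X/def2-TZVP//B3LYP-D3(BJ)/def2-SVP in the gas phase that comes to -75.3 kcal/mol.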